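How far has each of the two new bonds come when this step crosses its saddle point? The step as drawn: `O=C1CC/[N+:9](=[CH:6]/c2ccccc2)[N-:2]1.C[CH:3]=[O:5]>>C[C@H:3]1[C@H:6](c2ccccc2)[N:9]2CCC(=O)[N:2]2[O:5]1`. As drawn, from left to right, this step is a 1,3-dipolar cycloaddition of an azomethine imine to a carbonyl group. This way round is one of two ways in which these two partners could add; calculation alone does not settle which way such partners take in an experiment. To keep the atoms straight, partner A is `O=C1CC/[N+:9](=[CH:6]/c2ccccc2)[N-:2]1`, which bears N2, C6 and N9, and partner B is `C[CH:3]=[O:5]`, which bears C3 and O5.

Reading the drawing: partner A is a five-membered ring holding a carbonyl group, two methylene groups and two nitrogens. N2 carries the formal negative charge and is bonded to the carbonyl carbon of that ring. N9 carries the formal positive charge and is double-bonded to C6, which bears the phenyl ring and one hydrogen. In partner B, C3 bears the methyl group and one hydrogen and is double-bonded to O5. The product has two five-membered rings sharing a nitrogen-nitrogen bond. Two bonds form: C6-C3 and N2-O5. C6-N9 drops to a single bond, and C3-O5 drops to a single bond.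

Open points: which of C6-C3 and N2-O5 has come further, which partner gives up electrons, and what does bending each partner cost?

For the numbers on bonds and charge, bond orders are Wiberg bond orders in the IAO basis and charges are IAO charges, at B3LYP-D3(BJ)/def2-SVP. The optimised saddle point, endo in shape, has 1.68 Å for C6-C3 and 1.99 Å for N2-O5 at the transition state. The finished ring has C6-C3 at 1.54 Å at the product end of the path and N2-O5 at 1.40 Å. The saddle point carries a bond order of 0.78 for C6-C3 at the transition state and a bond order of 0.41 for N2-O5. At the transition state, N2-O5 is less advanced than C6-C3. In terms of progress, C6-C3 has made 82% of its change in bond order at the transition state, and N2-O5 has made 43% of its change in bond order. The two forming bonds have made 62% of their change in bond order on average, and the saddle point is late.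

Which way does charge go? Partner A has given up 0.29 e of charge at the transition state, and partner B has taken up 0.29 e of charge at the transition state.

How high is the climb? For the energies, unless something else is named, barriers are counted from the separated molecules and given in free energy (harmonic, 1 M), in the gas phase, at ωB97M-V/def2-TZVP//B3LYP-D3(BJ)/def2-SVP. The calculation gives a barrier of 40.9 kcal/mol above the separated molecules, in free energy (harmonic, 1 M) at ωB97M-V/def2-TZVP//B3LYP-D3(BJ)/def2-SVP in the gas phase.

Now the cost of bending the partners. The electronic distortion energy of partner B at B3LYP-D3(BJ)/def2-SVP in the gas phase, 34.7 kcal/mol, is smaller than that of partner A, 42.5 kcal/mol. The 42.5 kcal/mol of electronic energy to distort partner A, the 34.7 kcal/mol of electronic energy to distort partner B and the electronic interaction energy of -50.2 kcal/mol between them add up to the barrier of 27.0 kcal/mol in electronic energy above the separated molecules at B3LYP-D3(BJ)/def2-SVP in the gas phase.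

Where does the step end? It closes with a reaction energy that comes to 27.7 kcal/mol between the separate, relaxed molecules of the two sides, in free energy (harmonic, 1 M) at ωB97M-V/def2-TZVP//B3LYP-D3(BJ)/def2-SVP in the gas phase.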